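`C[C:6](=[CH2:4])[C:9](c1ccc(Br)cc1)=[N+:2]=[N-:7]`

A para-bromophenyl group sits on the diazo carbon C9, and a methyl group sits on the neighbouring carbon C6, in this step: `C[C:6](=[CH2:4])[C:9](c1ccc(Br)cc1)=[N+:2]=[N-:7]>>C[C:6]1=[C:9](c2ccc(Br)cc2)[N:2]=[N:7][CH2:4]1`. As drawn, from left to right, this step is a 1,5-electrocyclisation of a vinyldiazo compound to a 3H-pyrazole. The molecule on the left is an open chain. Its diazo group runs from C9 through N2 to N7, with a formal plus charge on N2 and a formal minus charge on N7. C6 also holds a double bond to the methylene end, C4, and this puts C4 and N7 at the two ends of a chain of five heavy atoms. The molecule on the right is a five-membered ring with two neighbouring nitrogens and no formal charge on any atom. The new bond is C4-N7, which joins the methylene carbon to the end nitrogen and closes the ring. No bond breaks as drawn. C4-C6 drops to a single bond, and C6-C9 rises to a double bond. The bond from the diazo carbon to the inner nitrogen is drawn double on the left and single on the right. On the right, the para-bromophenyl group and the methyl group stand on the two carbons of the ring's carbon-carbon double bond. Geometries, harmonic frequencies and energies are all computed at B3LYP-D3(BJ)/def2-SVP in the gas phase; in this class one molecule becomes another; for both reaction energies the reactant side's energy is taken off the product side's: a difference between the reactant and the product, each at its lowest located minimum; 298.15 K, every species an ideal gas at 1 atm. The correction of this step is +2.0 kcal/mol: its reaction energy is -10.9 kcal/mol in electronic energy and -8.9 kcal/mol in free energy. The entropy term alone comes to +1.4 kcal/mol: as many molecules leave as entered, and what changes is mostly vibration; the rest of the correction, +0.6 kcal/mol, is zero-point energy and thermal enthalpy. Over 14,077 computed steps of every class in which one molecule becomes another (up to 26 non-hydrogen atoms), around a median of 0.0 kcal/mol, four in five of the corrections lie from -1.7 kcal/mol to +2.8 kcal/mol; where no class is known, nothing is added to the electronic reaction energy; keep a margin of 2.8 kcal/mol. Within the class, over 97 counted steps, the correction has its median at +1.8 kcal/mol; +1.0 kcal/mol to +2.4 kcal/mol holds four of five; this step's own correction lies inside that range. The reaction energy in free energy of a further step of this class is estimated by its electronic reaction energy plus 1.8 kcal/mol, the margin being 0.8 kcal/mol, that range's farthest reach from its median; neither margin says how accurate a reaction energy is at this level: each measures the spread of the correction. Here the rule by the count of molecules leaves -10.9 kcal/mol as it stands, and the calculation gives -8.9 kcal/mol: a gap of 2.0 kcal/mol, inside that rule's margin of 2.8 kcal/mol. With the class known, -10.9 kcal/mol plus 1.8 kcal/mol comes to -9.1 kcal/mol, which leaves 0.2 kcal/mol to the computed -8.9 kcal/mol, inside the class's margin of 0.8 kcal/mol; of the two the class's rule lands nearer.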